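The 4-methoxyphenyl member: `COc1ccc([C:1]2=[C:5](C)[CH2:9][S:4](=O)(=O)[CH2:8]2)cc1>>COc1ccc([C:1]([C:5](C)=[CH2:9])=[CH2:8])cc1.O=[S:4]=O`. The methoxy member: `CO[C:1]1=[C:5](C)[CH2:9][S:4](=O)(=O)[CH2:8]1>>CO[C:1]([C:5](C)=[CH2:9])=[CH2:8].O=[S:4]=O`.

Taken from left to right as drawn, the one reaction is a cheletropic loss of sulfur dioxide from a 3-sulfolene to a diene and so is the other.

Same in both: the left-hand side is one molecule, a five-membered ring made of C1, C5, C9, S4 and C8, with two oxygens on the sulfur S4 and a methyl group on C5. The right-hand side is two molecules, an open-chain diene and sulfur dioxide, and the atom labels carry over. Bond changes, told once for both members. C9-S4 breaks and C8-S4 breaks: those are the two bonds from sulfur to the ring's methylene carbons. On the right, S4 is in sulfur dioxide, bonded to its two oxygens alone. C8, C1, C5 and C9 now form a chain of four carbons. C9-C5 rises to a double bond, C1-C8 rises to a double bond, and C5-C1 drops to a single bond.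

The one thing changed between the members is the group on C1. In the 4-methoxyphenyl member it is a benzene ring joined to C1 through a ring carbon, with a methoxy group at the para position of that ring. In the methoxy member it is a methoxy group joined to C1 through its oxygen. On both sides of each reaction the group stands directly on C1, an atom whose bonds change. On the left, C1 is the ring carbon bonded to C8 and C5, two bonds from S4 by way of C8 and three by way of C5 and C9. On the right, C1 is an inner carbon of the diene, between C8 and C5.

Reactants and products keep the structures optimised at B3LYP-D3(BJ)/def2-SVP, at whichever level their energy is computed; for both members the reaction energy is taken between the separate, relaxed molecules of the two sides, right-hand side less left-hand side; a difference of 1.0 kcal/mol or less is too close to call; above that, the lower reaction energy is the more negative or less positive one; neither the kind of energy nor the medium changes: each number is an electronic reaction energy in the gas phase.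

The reaction energies at B3LYP-D3(BJ)/def2-SVP are 11.0 kcal/mol (the 4-methoxyphenyl member) and 5.0 kcal/mol (the methoxy member); the two differ by 6.0 kcal/mol, with the methoxy member the lower.

Taken at B3LYP-D3(BJ)/def2-TZVP, the reaction energy is 16.2 kcal/mol in the 4-methoxyphenyl member's case and 10.8 kcal/mol in the methoxy member's; the methoxy member's reaction energy is the lower of the two, by 5.4 kcal/mol.

The difference, the methoxy member's reaction energy less the 4-methoxyphenyl member's, is what a formal exchange would cost or give: the methoxy member's reaction forwards together with the 4-methoxyphenyl member's backwards.

The step from B3LYP-D3(BJ)/def2-SVP to B3LYP-D3(BJ)/def2-TZVP changes the reaction energy of the 4-methoxyphenyl member by +5.2 kcal/mol and that of the methoxy member by +5.8 kcal/mol; the difference between the two changes by 0.6 kcal/mol, from -6.0 kcal/mol to -5.4 kcal/mol.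

For 397 pairs from 293 reactions of the class, 0.5 kcal/mol is the median size of a difference's change, 4.3 kcal/mol that of a reaction energy's shift; in eight pairs out of ten the change is 1.1 kcal/mol or less; a lower member can be named at B3LYP-D3(BJ)/def2-SVP in 300 pairs: at B3LYP-D3(BJ)/def2-TZVP the same member is lower in 274, the other in none, and the call is too close in 26; this pair was itself counted.

Given a further pair from this class, take the difference at B3LYP-D3(BJ)/def2-TZVP to be its value at B3LYP-D3(BJ)/def2-SVP: within 1.1 kcal/mol of that value eight times out of ten; the ranking is kept in 274 of 300 ranked pairs; single reaction energies are shifted at least twice as much, 4.3 kcal/mol against 0.5 kcal/mol in the median; what is measured is the change of level, not the error of either level.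

For this pair the rule is off by 0.6 kcal/mol, a miss within the 1.1 kcal/mol that covers eight pairs in ten; the ranking is the same both times: the methoxy member lies lower at B3LYP-D3(BJ)/def2-SVP and at B3LYP-D3(BJ)/def2-TZVP.

How often such an estimate holds was counted on some computed cases of the class; for further cases it may hold less often.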